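`C[C@@H:2]1[O:6][C:4](=O)[CH2:7][CH:3]=[C:5]1c1cccc(C(F)(F)F)c1`

C7-C4 breaks and C2-O6 breaks: these two bonds have to be given up in this step, and the structures as drawn show no new bond between atoms that were unconnected in the reactant. The remaining changes are changes of order. C7-C3 rises to a double bond, C5-C2 rises to a double bond and O6-C4 rises to a double bond, while C3-C5 drops to a single bond. With its labelled atoms, the whole reaction reads `C[C@@H:2]1[O:6][C:4](=O)[CH2:7][CH:3]=[C:5]1c1cccc(C(F)(F)F)c1>>C/[CH:2]=[C:5](/c1cccc(C(F)(F)F)c1)[CH:3]=[CH2:7].O=[C:4]=[O:6]`.

The reactant, `C[C@@H]1OC(=O)CC=C1c1cccc(C(F)(F)F)c1`, is a cyclic ester with six ring atoms, five carbons and one oxygen. Its labelled form is `C[C@@H:2]1[O:6][C:4](=O)[CH2:7][CH:3]=[C:5]1c1cccc(C(F)(F)F)c1`. C4 is the carbonyl carbon of the ester: it bears the exocyclic oxygen and is bonded to the ring oxygen O6 and to the methylene carbon C7. C7 is bonded to C3, which carries one hydrogen and is doubly bonded to C5. C5 carries a phenyl ring with a trifluoromethyl group in the meta position, and it is bonded to C2. C2 is bonded to O6, carries a methyl group and one hydrogen, and is a stereocentre.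

Two molecules come out of the step. C4 and O6 leave with the exocyclic oxygen as carbon dioxide, `O=C=O`. The other product is the diene `C=C/C(=C\C)c1cccc(C(F)(F)F)c1`, labelled `C/[CH:2]=[C:5](/c1cccc(C(F)(F)F)c1)[CH:3]=[CH2:7]`, whose four-carbon chain runs C2, C5, C3, C7. The methyl group stays on C2, which keeps its hydrogen and is now a carbon of a double bond and a stereocentre no longer. The aryl ring stays on C5, one of the two inner carbons of the diene, with the trifluoromethyl group still meta on it. C3 keeps its hydrogen, and C7, with its two hydrogens, is the methylene end.

For this reaction's class there is a card, counted over 53 reactions that we computed ourselves; as drawn, each is a retro-hetero-Diels-Alder loss of carbon dioxide from a 3,6-dihydro-2-pyranone to a diene, and each has a path that joins its two ends; all of them are computed here along the path that forms the new stereogenic double bond in the (E) form, and start from a 3,6-dihydro-2-pyranone with groups at position 6 and on the double bond. The level is ωB97M-V/def2-TZVP//B3LYP-D3(BJ)/def2-SVP in the gas phase, the energies are electronic, and a barrier counts from the minimum at the reactant end of the path. The card's barriers have a median of 40.6 kcal/mol; eight of ten lie between 36.3 kcal/mol and 50.2 kcal/mol. Tried on its own members, each left out in turn, the median of the others misses the calculated barrier by 4.9 kcal/mol on the mean; 21% of these estimates lie within two kcal/mol. Made without this reaction, the estimate is 40.5 kcal/mol. Calculated, the barrier is 50.6 kcal/mol. Among the card's barriers this one lies over the upper end of the span that holds eight of ten. The estimate is 10.1 kcal/mol too low; this miss is larger than the card's mean error, 4.9 kcal/mol. At the saddle point, C7-C4 measures 1.69 Å to 1.81 Å in eight of ten of the card's reactions, 1.74 Å by the card's estimate and 1.81 Å in the calculation; C2-O6 measures 2.20 Å to 2.26 Å in eight of ten of the card's reactions, 2.24 Å by the card's estimate and 2.20 Å in the calculation. The saddle point is central, judged by how far the bond changes have come.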